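In `[H]/[N:6]=[C:8](\C)[N:2](N)[CH:4](C)C>>C/[C:8]([NH:6][CH:4](C)C)=[N:2]\N`, an isopropyl group, attached through its methine carbon C4, and an amino group sit on N2; the neighbouring C8 bears a methyl group, and N6 carries one hydrogen. The steps of one class all share one pattern of changing bonds between the same elements; in this step a carbon-nitrogen bond forms, a carbon-nitrogen bond breaks, a carbon-nitrogen single bond becomes a double bond and a carbon-nitrogen double bond becomes a single bond; the members are steps that start from one molecule, taken from two public data sets and computed anew. Membership goes by the changing bonds and by which of them share an atom, not by what else the molecule bears; the largest member has 9 non-hydrogen atoms.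

What kind of molecule starts the step? It is one neutral, open-chain molecule of eight non-hydrogen atoms, five of them carbon and three nitrogen. C8 is double-bonded to N6 and single-bonded to N2, and N2 is joined to the nitrogen of the amino group by a nitrogen-nitrogen single bond. C4 is a saturated carbon with two methyl groups and one hydrogen on it.

Which bonds change, and between which atoms? C4-N2 breaks and C4-N6 forms, so the isopropyl group passes from N2 to N6, across C8. N2-C8 rises to a double bond, and C8-N6 drops to a single bond. At the saddle point, the reacting atoms C4, N2, C8 and N6 form a ring of four atoms.

What is new in the product? The product `C/[C:8](=[N:2]\N)[NH:6][CH:4](C)C` is an isomer of the reactant. In it, N6 bears the isopropyl group and one hydrogen, and N2 bears the amino group and a double bond to C8.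

Electronic energies in the gas phase, barriers from the minimum at the reactant end of the path; both levels on geometries from B3LYP-D3(BJ)/def2-SVP.

-2.2 kcal/mol: by so much this step's barrier moves from M06-2X/def2-TZVP, 74.6 kcal/mol, to ωB97M-V/def2-TZVP, 72.4 kcal/mol. In its class, 83 steps computed alike, the same change comes to -1.7 kcal/mol in the median and to between -2.7 kcal/mol and -1.2 kcal/mol in eight of ten: this step lies inside that span. Take the barrier at M06-2X/def2-TZVP of a next step computed alike and add the median of its class; the barrier at ωB97M-V/def2-TZVP should lie within 1.0 kcal/mol of that: eight of ten or more of the counted steps lay inside. Taken as it is, this step's barrier at M06-2X/def2-TZVP misses the one at ωB97M-V/def2-TZVP by 2.2 kcal/mol; with the median added it reads 72.9 kcal/mol and misses by 0.5 kcal/mol: within the allowance. The 83 steps counted include this step.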